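Student: In this rearrangement, where the methoxy group moves and a small ring closes, what does the molecule look like along the way, and how high is the climb?

Tutor: Let us begin at the reactant end, with every bond still as drawn. The reactant is `C=[C:4](C[C:8](C)=[C:1](N)N)[O:5]C`. C4 is a vinylic carbon that carries the methoxy oxygen O5 and a terminal methylene group. A single methylene link joins C4 to C8. C8 bears a methyl group and is double-bonded to C1, and C1 holds two amino groups. The product is `C=[C:4]1C[C@@:8]1(C)[C:1](N)(N)[O:5]C`. Read the two structures side by side and the list of changes writes itself. C4-C8 forms, and with the methylene link between these two carbons this closes a ring of three carbons in the product. C4-O5 breaks. C1-O5 forms, so the methoxy group ends up on the carbon with the two amino groups. C1-C8 drops to a single bond. The reacting atoms C4, C8, C1 and O5 make up a ring of four atoms at the transition state.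

That leaves several things open. Where on the path does the transition state lie? How far has each of the three bonds come there? Do they change together or one after the other? And how high is the barrier?

Two conventions are needed to follow the path. For the bonds, by bond order is meant the Wiberg bond order in the IAO basis. For the energies, the level is B3LYP-D3(BJ)/def2-SVP in the gas phase and the energies are given in electronic energy, unless something else is named; a barrier is counted from the minimum at the reactant end of the path.

Now walk along until the energy reaches its top, and look at three things in the molecule there: the distance between the two carbons that close the ring, the hold of C4 on the oxygen, and the gap between that oxygen and C1. In the calculation, at 43% of the stretch of the path in which the bonds change the electronic energy at B3LYP-D3(BJ)/def2-SVP in the gas phase is 65.1 kcal/mol above the minimum at the reactant end of the path, with C4-C8 at 1.54 Å (bond order 0.84), C1-O5 at 2.27 Å (0.13), C4-O5 at 1.77 Å (0.48). As for the saddle point, the transition state comes at 43% of the stretch of the path in which the bonds change.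

The height of that point is the barrier of the step, which the calculation puts at a barrier of 65.1 kcal/mol in electronic energy above the minimum at the reactant end of the path at B3LYP-D3(BJ)/def2-SVP in the gas phase. Energies recomputed on the same geometries give a barrier of 67.0 kcal/mol in electronic energy above the minimum at the reactant end of the path at ωB97M-V/def2-TZVP//B3LYP-D3(BJ)/def2-SVP in the gas phase.

What about the sequence of the changes? For the two bonds at C4, along the path C4-C8 changes before C4-O5. For the two bonds at the oxygen, along the path C4-O5 changes before C1-O5.

What remains is the far end of the stretch. Look there at the oxygen again, at its distance to the carbon it has left and to the carbon that receives it, and at the ring bond: at 100% of the stretch of the path in which the bonds change the electronic energy at B3LYP-D3(BJ)/def2-SVP in the gas phase is 35.0 kcal/mol above the minimum at the reactant end of the path, with C4-C8 at 1.46 Å (bond order 0.97), C1-O5 at 1.60 Å (0.74), C4-O5 at 2.62 Å (0.01).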